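`O=[C:9]1[O:1][C@@H:10]2[CH:6]=[CH:7][C@@:8]1(F)[C:5](c1ccc(C(F)(F)F)cc1)=[CH:2]2>>O=[C:9]=[O:1].FC(F)(F)c1ccc(-[c:5]2[c:8](F)[cH:7][cH:6][cH:10][cH:2]2)cc1`

`CC(C)(C)[C:5]1=[CH:2][C@H:10]2[O:1][C:9](=O)[C@:8]1(F)[CH:7]=[CH:6]2>>O=[C:9]=[O:1].CC(C)(C)[c:5]1[c:8](F)[cH:7][cH:6][cH:10][cH:2]1`

The two reactions shown share their class: either one, taken from left to right as drawn, is a retro-Diels-Alder loss of carbon dioxide from the bicyclic adduct of a 2-pyrone and an alkyne.

The single change between the two structures is the group on C5: the 4-(trifluoromethyl)phenyl member carries a 4-(trifluoromethyl)phenyl group there, and the tert-butyl member a tert-butyl group. The left-hand side of each reaction is one bicyclic molecule. Its six-membered carbon ring runs through C8, C7, C6, C10, C2 and C5, and a bridge of C9 and O1 links C8 to C10. C9 bears a carbonyl oxygen, and C8 bears fluorine. The right-hand side of each reaction is two molecules: carbon dioxide, built from C9, O1 and the carbonyl oxygen, and a substituted benzene whose ring holds the six ring carbons of the left-hand side.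

In both members, C8-C9 and C10-O1 break, and no bond joins atoms that were unbonded on the left-hand side. O1-C9 rises to a double bond. C8-C7, C8-C5, C6-C10 and C10-C2 gain double-bond character in the benzene ring, and C7-C6 and C5-C2, drawn double on the left-hand side, are bonds of that ring on the right-hand side.

On the left-hand side, the changed group sits on C5, next to C8, which loses its bond to C9; C2 stands between C5 and C10. On the right-hand side, it sits on the benzene ring at C5, next to the fluorine-bearing C8.

The level B3LYP-D3(BJ)/def2-SVP and electronic energy are common to the four reaction energies; which member has the lower, that is the more negative, reaction energy is said only for differences above 1.0 kcal/mol; reactants and products keep their gas-phase structures, and the solvent model is applied to these in a single-point calculation; a reaction energy is, for both members, the difference between the separate, relaxed molecules of the two sides, left-hand side subtracted from right-hand side.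

Taken in the gas phase, the reaction energy is -50.9 kcal/mol in the 4-(trifluoromethyl)phenyl member's case and -48.5 kcal/mol in the tert-butyl member's: a difference of 2.4 kcal/mol, and the 4-(trifluoromethyl)phenyl member lies lower.

The 4-(trifluoromethyl)phenyl member's reaction energy in a conductor-like polarizable continuum model of acetonitrile amounts to -47.5 kcal/mol, the tert-butyl member's to -45.1 kcal/mol; the two differ by 2.4 kcal/mol, with the 4-(trifluoromethyl)phenyl member the lower.

The difference, the tert-butyl member's reaction energy less the 4-(trifluoromethyl)phenyl member's, is what a formal exchange would cost or give: the tert-butyl member's reaction forwards together with the 4-(trifluoromethyl)phenyl member's backwards.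

The step from the gas phase to the conductor-like model of acetonitrile changes the reaction energy of the 4-(trifluoromethyl)phenyl member by +3.4 kcal/mol and that of the tert-butyl member by +3.4 kcal/mol; the difference is +2.4 kcal/mol both times: unchanged to the tenth.

Within the class (329 counted pairs from 247 reactions), by size, reaction energies shift by 3.1 kcal/mol in the median and differences change by 0.3 kcal/mol; eight in ten differences change by no more than 0.5 kcal/mol; 250 pairs can be ranked in the gas phase, and in the conductor-like model of acetonitrile the ranking is unchanged in 237, reversed in none and lost, as too close, in 13; this pair is one of the pairs counted for the class.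

Looking ahead to the next pair of this class, estimate the difference in the conductor-like model of acetonitrile by the one in the gas phase; eight times out of ten the two lie within 0.5 kcal/mol; of the 250 ranked pairs the ranking survives in 237; for a single reaction energy the median shift is 3.1 kcal/mol: at least twice a difference's 0.3 kcal/mol; the counts compare one setting with the other and give no verdict on the continuum model.

In this pair the difference is the same to the tenth at both settings, within the rule's 0.5 kcal/mol; the ranking is the same both times: the 4-(trifluoromethyl)phenyl member lies lower in the gas phase and in the conductor-like model of acetonitrile.

How often such an estimate holds was counted on some computed cases of the class; for further cases it may hold less often.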